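Bonds to make and break in `CC[CH:8]=[C:3]=O.CC[CH:9]=[C:2]=O>>CC[C@H:8]1[C:3](=O)[C@H:9](CC)[C:2]1=O`: C8-C2 and C3-C9 are the new ones, and no bond is lost outright. As drawn, from left to right, this step is a [2+2] cycloaddition of two ketenes to a cyclobutane-1,3-dione. Note to self on who is who: the two reactants are one and the same molecule, `CCC=C=O`, told apart by their labels alone, `CC[CH:8]=[C:3]=O` and `CC[CH:9]=[C:2]=O`. In one, C8 carries a hydrogen and an ethyl group and is double-bonded to C3, and C3 carries no hydrogen and is double-bonded to an oxygen. The other repeats this with C9 and C2. C8-C2 forms between the ethyl-bearing carbon of one ketene and the carbonyl carbon of the other, and C3-C9 pairs the remaining two. C8-C3 drops to a single bond, and C9-C2 drops to a single bond. The product, `CC[C@H:8]1[C:3](=O)[C@H:9](CC)[C:2]1=O`, has a ring of four carbons running C8, C3, C9, C2. C3 and C2 are its two carbonyl carbons, with no bond between them. C8 and C9 each bear a hydrogen and an ethyl group, and both are stereocentres as drawn. Nothing was optimised in a solvent model: the gas-phase geometries are kept, and the energy in such a model is computed on them as they are; the barriers told here are electronic energies, all at B3LYP-D3(BJ)/def2-SVP; each barrier stands above the separated molecules. In the gas phase this step's barrier is 13.9 kcal/mol; in a conductor-like polarizable continuum model of toluene it is 10.8 kcal/mol: the change of medium shifts the barrier by -3.1 kcal/mol. In the class as counted, 51 steps, eight of ten shifts lie from -3.5 kcal/mol to -1.7 kcal/mol, around a median of -2.5 kcal/mol; this step, itself counted, lies within that span. If a further step of this class is in question, the barrier in the gas phase less 2.5 kcal/mol serves as the estimate of the one in the conductor-like model of toluene; the margin that goes with the estimate is 1.0 kcal/mol, the farthest that the span runs from its median; the margin is as wide as the shift scatters in the class and says nothing of a model's accuracy. This step's barrier by the rule is 13.9 kcal/mol less 2.5 kcal/mol, which is 11.4 kcal/mol; the calculation in the conductor-like model of toluene gives 10.8 kcal/mol, a distance of 0.6 kcal/mol, inside the margin; had nothing been taken off, 3.1 kcal/mol would lie between the two.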